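The bond that has to be made in `C[Si](C)(C)C[C:9]#[N+:5][CH-:7]/[CH:2]=[CH:8]/C>>C[Si](C)(C)C[C:9]1=[N:5][CH:7]=[CH:2][C@H:8]1C` is C9-C8, and no two atoms lose their connection altogether. The step drawn here, read from left to right, is a 1,5-electrocyclisation of a C-vinyl nitrile ylide. The reactant is an open chain with a formal positive charge on N5 and a formal negative charge on C7. N5 stands between C9 and C7, with a triple bond to C9 and a single bond to C7. C9 carries a trimethylsilylmethyl group, in which a methylene carbon links it to a silicon atom bearing three methyl groups. C7 bears one hydrogen and is joined to C2, and a trans double bond links C2 to C8. C8 bears one hydrogen and a methyl group. The product is a five-membered ring with one nitrogen atom and no formal charges. The new bond C9-C8 closes that ring. C7-C2 rises to a double bond, and C2-C8 drops to a single bond. The triple bond at N5 is drawn as a double bond on the product side. C8 is a saturated ring carbon and a stereocentre in the product, and C9 has three neighbours there: N5, C8 and the methylene carbon. Reaction energies are differences between the reactant and the product, each at its lowest located minimum; the comparison is of electronic energies in the gas phase; both levels are run on one set of geometries, from B3LYP-D3(BJ)/def2-SVP. At B3LYP-D3(BJ)/def2-SVP this step's reaction energy is -37.6 kcal/mol; at ωB97M-V/def2-TZVP it is -47.7 kcal/mol, a shift of -10.1 kcal/mol. In this class, with 145 steps counted, the median shift is -8.9 kcal/mol, with eight of ten between -9.8 kcal/mol and -7.4 kcal/mol; among those counted, this step lies under that span. With a further step of this class in hand, its reaction energy at B3LYP-D3(BJ)/def2-SVP less 8.9 kcal/mol stands for the one at ωB97M-V/def2-TZVP, with a margin of 1.5 kcal/mol, that span's farthest reach from its median; that margin is on the change of level alone. Applied to this step, the rule turns -37.6 kcal/mol into -46.5 kcal/mol (less 8.9 kcal/mol); at ωB97M-V/def2-TZVP the calculation gives -47.7 kcal/mol; the difference, 1.2 kcal/mol, is inside the margin; if the 8.9 kcal/mol is left out, the gap comes to 10.1 kcal/mol; a step beyond the span's end nearer the median can still lie inside the margin, which is the span's longer side.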